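Read as drawn, the reactant `N/[N:8]=[N:4]/[CH2:2]O` is a chain of three nitrogens ending in a carbon. C2 bears a hydroxyl group and two hydrogens, one of them H2, and is joined by a single bond to N4. N4 is doubly bonded to N8, and N8 carries the terminal amino group. In the product `[NH2+]=[N:8][NH:4][CH-:2]O` the former H2 sits on N4, C2 is drawn with a negative formal charge, and the terminal nitrogen is drawn with a positive one. With labels, the step is `N/[N:8]=[N:4]/[CH2:2]O>>[NH2+]=[N:8][NH:4][CH-:2]O`. C2-H2 breaks and N4-H2 forms. C2, H2 and N4 make up a ring of three atoms at the transition state.

What would one expect from these structures alone? The forecaster reasoned that the hydroxyl group on C2 would do nothing to steady a negative charge on carbon. It reasoned that the spreading of the positive charge over the three nitrogens should not make up for this. The product was therefore expected to lie high in energy, and the transition state was expected to come late on the path. The forecaster pictured C2-H2 as already stretched while N4-H2 would still be long, so that the breaking bond should change before the forming one. The forecaster argued that both changes are tied to the same migrating atom, so the path should run in one stage. For the barrier, the forecaster thought that an unfavourable product and the cost of a bent three-centre arrangement would combine.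

Two conventions are needed for the walk along the path. For the energies, energies are given in electronic energy at B3LYP-D3(BJ)/def2-SVP in the gas phase, unless something else is named, and a barrier is counted from the minimum at the reactant end of the path. For the bonding, the charges are IAO charges and the bond orders are of Wiberg's kind, in the IAO basis.

The place to look near the reactant end is the hydrogen H2 and its distances to C2 and to N4. The calculation gives that 20% into the stretch of the path in which the bonds change, the electronic energy at B3LYP-D3(BJ)/def2-SVP in the gas phase stands at 31.6 kcal/mol above the minimum at the reactant end of the path; N4-H2 is 1.59 Å long (bond order 0.07), C2-H2 is 1.25 Å long (0.76).

Where on this stretch does the energy reach its top? According to the calculation, the transition state lies at 63% of the stretch of the path in which the bonds change. On that position, the blind forecast that the transition state would be late holds: judged by how far the bond changes have come, the transition state is late.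

The top itself corresponds in the calculation to a barrier of 62.7 kcal/mol in electronic energy above the minimum at the reactant end of the path at B3LYP-D3(BJ)/def2-SVP in the gas phase. On the same geometries the calculation gives a barrier of 66.2 kcal/mol in electronic energy above the minimum at the reactant end of the path at ωB97M-V/def2-TZVP//B3LYP-D3(BJ)/def2-SVP in the gas phase. As to the height, the blind forecast of 65.0 kcal/mol for the barrier in electronic energy above the minimum at the reactant end of the path at B3LYP-D3(BJ)/def2-SVP in the gas phase came out 2.3 kcal/mol too high.

Beyond the top, the same two distances around H2 are again the thing to watch. The calculation gives that 74% into the stretch of the path in which the bonds change, the electronic energy at B3LYP-D3(BJ)/def2-SVP in the gas phase stands at 61.0 kcal/mol above the minimum at the reactant end of the path; N4-H2 is 1.14 Å long (bond order 0.65), C2-H2 is 1.62 Å long (0.17).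

Two questions about the course of the path remain. On its shape, the blind forecast that the path would run in one stage holds: the path runs in one stage. For the two bonds to H2 the calculation gives that C2-H2 is half changed at 49% of the stretch of the path in which the bonds change and that N4-H2 is half changed at 57% of that stretch. On the sequence, the blind forecast that C2-H2 would change before N4-H2 along the path has the numbers leaning in its favour: they put C2-H2 ahead, though not by enough on every measure for a firm call.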